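Which bonds have to be made and which broken in `N#Cc1ccc([CH2:9][c:5]2[n:8][o:7][c:1](=O)[o:4]2)cc1>>N#Cc1ccc([CH2:9][N:8]=[C:5]=[O:4])cc1.O=[C:1]=[O:7]`?

As drawn, from left to right, this step is a loss of carbon dioxide from a dioxazolone to an isocyanate (the Lossen type).

One bond forms, C9-N8, and three bonds break: C9-C5, N8-O7 and C1-O4. C9 passes from C5 to N8, a neighbour of C5 in the ring.

The reactant is built from a five-membered ring of two oxygens, one nitrogen and two carbons, which is joined through a methylene group to a benzene ring. That benzene ring carries a cyano group para to the methylene group. Read round the five-membered ring, the atoms are C1, O4, C5, N8 and O7. C1 lies between the two ring oxygens and bears a third oxygen outside the ring, a carbonyl oxygen with no label. C5 lies between O4 and N8 and bears the methylene carbon C9, which has two hydrogens. N8 carries neither hydrogen nor substituent.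

The bonds N8-O7 and C1-O4 part the ring into a fragment of O4, C5 and N8 and a fragment of C1 and O7. The first fragment becomes the isocyanate `N#Cc1ccc([CH2:9][N:8]=[C:5]=[O:4])cc1`, in which N8 bears C9 and is doubly bonded to C5. C5 now has just two neighbours, N8 and O4, and C5-O4 rises to a double bond, with O4 at the end of the chain. The second fragment, with the carbonyl oxygen, becomes carbon dioxide, `O=[C:1]=[O:7]`, where O7-C1 rises to a double bond.

One set of geometries, optimised at B3LYP-D3(BJ)/def2-SVP, serves both levels; by reaction energy is meant the difference between the separate, relaxed molecules of the two sides; electronic energies in the gas phase are used throughout.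

This step's reaction energy is -39.1 kcal/mol at B3LYP-D3(BJ)/def2-SVP and -43.0 kcal/mol at B3LYP-D3(BJ)/def2-TZVP: a shift of -3.9 kcal/mol.

Within the class, over 256 counted steps, the median shift is -3.9 kcal/mol, with eight of ten between -4.5 kcal/mol and -3.5 kcal/mol; this step, one of those counted, lies inside that span.

Given a further step of the class, its reaction energy at B3LYP-D3(BJ)/def2-SVP less 3.9 kcal/mol stands for the one at B3LYP-D3(BJ)/def2-TZVP, give or take 0.6 kcal/mol, that span's farthest reach from its median; it is the shift's spread that the margin measures: how near either level comes to the true value is another matter.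

On this step -39.1 kcal/mol less 3.9 kcal/mol gives -43.0 kcal/mol, which is the value computed at B3LYP-D3(BJ)/def2-TZVP to the tenth.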